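The forecaster could see the two drawn structures, `C[n:8]1[cH:4]c[cH:2][c:9]1O` and `CN1[CH+]C=[C-][C@@H]1O`, the list of bonds that change, and the method. It could see no energy, no distance and no bond order from the calculation.

What do the structures say by themselves? The reactant is a five-membered ring with one nitrogen, N8, which carries a methyl group. C9 is bonded to N8 and to C2, and it bears the hydroxyl group. H2 begins on C2. In the product the former H2 stands on C9, which now has four single bonds. So C2-H2 breaks and C9-H2 forms, and the three atoms C2, C9 and H2 make up a ring of three at the transition state. The product is drawn with a formal positive charge on C4 and a formal negative charge on C2.

How high should the barrier be? The forecaster reasoned that a hydrogen moving between two directly bonded carbons would have to pass through a tight three-centre arrangement. It reasoned that this should be costly because the hydrogen has only a single orbital to share between two centres. The forecaster also expected the cyclic stabilization of the ring to be dismantled on the way. With no base and no solvent to relay the hydrogen, the whole cost should fall on this one step. The forecaster thought that the oxygen lone pairs could support developing positive character at C9, and that the nitrogen could do the same for C4. That help was expected to keep the barrier from being higher still.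

Where on the path should the transition state lie? The forecaster judged that the product would be less stable than the reactant, so it expected a saddle point past the midpoint. The bond to C2 should then be stretched further than the bond to C9 is still extended.

What does the geometry look like? The calculation starts from a C2-H2 distance of 1.09 Å at the reactant end of the path and ends with a C9-H2 distance of 1.11 Å at the product end of the path. Between them, the saddle point shows lengths of 1.22 Å for C9-H2 and 1.49 Å for C2-H2 at the transition state.

How far have the two bonds changed there? A word on terms is needed: by bond order is meant the Wiberg bond order in the IAO basis, by charge the IAO charge, at B3LYP-D3(BJ)/def2-SVP. The calculation gives a C9-H2 bond order of 0.59 at the transition state and a C2-H2 bond order of 0.29. Counted as progress, on average the two forming and breaking bonds stand at 68% of their change in bond order. As for the course of the path, along the path the bonds change in one stage.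

What happens to the charges on the way? For the migrating hydrogen the calculation gives a charge of 0.13 e on H2 at the reactant end of the path and a charge of 0.20 e on H2 at the transition state. The carbon it leaves carries a charge of -0.29 e on C2 at the reactant end of the path and a charge of -0.36 e on C2 at the transition state.

How high is the climb? The convention comes before the number: barriers are counted from the minimum at the reactant end of the path; unless something else is named they are given in electronic energy, in the gas phase, at ωB97M-V/def2-TZVP//B3LYP-D3(BJ)/def2-SVP. The calculation gives a barrier of 70.9 kcal/mol in electronic energy above the minimum at the reactant end of the path at ωB97M-V/def2-TZVP//B3LYP-D3(BJ)/def2-SVP in the gas phase. The other end of the path lies at a reaction energy of 62.9 kcal/mol in electronic energy between the minima at the two ends of the path at ωB97M-V/def2-TZVP//B3LYP-D3(BJ)/def2-SVP in the gas phase.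

Now the guesses, one at a time. On the height: the blind forecast of 62.0 kcal/mol for the barrier in electronic energy above the minimum at the reactant end of the path at ωB97M-V/def2-TZVP//B3LYP-D3(BJ)/def2-SVP in the gas phase came out 8.9 kcal/mol too low. On the place of the saddle point along the path: the blind forecast that the transition state would be late holds: this is a late transition state. On the bond to the carbon that bears the hydroxyl group: the blind forecast of 1.32 Å for C9-H2 at the transition state came out 0.10 Å too long, which counts as a hit. On the bond to the carbon that gives up its hydrogen: the forecast of 1.38 Å for C2-H2 came out 0.11 Å too short, which counts as a hit.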